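The question is how high the barrier of the step `CC[n:4]1[n:7][c:3](-c2cccc(F)c2)[o:9][c:6]1=O>>CC[N-:4][N+:7]#[C:3]c1cccc(F)c1.O=[C:6]=[O:9]` stands, and what its transition state looks like. The forecaster could see the structures, the bonds that change, the level and the medium; it could see no number of the calculation.

As drawn, the reactant `CC[n:4]1[n:7][c:3](-c2cccc(F)c2)[o:9][c:6]1=O` is a five-membered ring of two carbons, two nitrogens and one oxygen. Going round it, C3 is joined to N7, N7 to N4, N4 to C6 and C6 to O9, and O9 closes the ring back to C3. C6 also carries a carbonyl oxygen, N4 an ethyl group and C3 a fluorophenyl ring. The bonds C3-O9 and N4-C6 break, and the products are `CC[N-][N+]#Cc1cccc(F)c1` and `O=C=O`. As drawn, from left to right, this step is a loss of carbon dioxide from a 1,3,4-oxadiazol-2(3H)-one to a nitrile imine.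

From these structures the forecaster reasoned that carbon dioxide would leave at small cost and that the nitrile imine would be the demanding fragment. It thought the open dipole much less stable than the closed ring, so the step should run uphill in electronic energy. The saddle of an uphill step should be late, with both breaking bonds already long. The forecaster expected C3-O9 to be the weaker and more polarized ring bond, and it reasoned that cleaving this bond would build the triple bond between C3 and N7. N4-C6 was thought to keep some amide-like conjugation, so it should stretch less at the saddle. The forecaster judged that the ring would need strong heating to open, and it inferred its barrier from that.

Now the energies. What follows is electronic energy with zero-point energy at ωB97M-V/def2-TZVP on geometries from B3LYP-D3(BJ)/def2-SVP in the gas phase wherever nothing else is named, with each barrier counted from the reactant at its lowest located minimum. Between the two sides of the reaction the calculation places a 49.5 kcal/mol reaction energy in electronic energy with zero-point energy between the separate, relaxed molecules of the two sides at ωB97M-V/def2-TZVP//B3LYP-D3(BJ)/def2-SVP in the gas phase. The climb to the transition state comes out as a 58.3 kcal/mol barrier in electronic energy with zero-point energy above the reactant at its lowest located minimum at ωB97M-V/def2-TZVP//B3LYP-D3(BJ)/def2-SVP in the gas phase. The blind forecast of 40.0 kcal/mol for the barrier in electronic energy with zero-point energy above the reactant at its lowest located minimum at ωB97M-V/def2-TZVP//B3LYP-D3(BJ)/def2-SVP in the gas phase came out 18.3 kcal/mol too low.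

The optimised transition state has a single imaginary frequency of 216i cm-1, and the path runs in one stage. Next comes its geometry. For the carbon-oxygen bond of the ring, the path opens with C3-O9 at 1.36 Å at the reactant end of the path and arrives at C3-O9 at 2.47 Å at the transition state. The forecast of 2.10 Å for C3-O9 came out 0.37 Å too short. The other breaking bond starts as N4-C6 at 1.37 Å at the reactant end of the path and stands as N4-C6 at 1.66 Å at the transition state. The forecast of 1.90 Å for N4-C6 came out 0.24 Å too long.

By bond order is meant the Wiberg bond order in the IAO basis, by charge the IAO charge, at B3LYP-D3(BJ)/def2-SVP. How far have the bonds come at the saddle? The bond order of C3-O9 at the transition state, 0.12, is smaller than that of N4-C6, 0.62. The remaining ring bonds show a bond order of 2.22 for C3-N7 at the transition state, a bond order of 1.58 for C6-O9 and a bond order of 1.26 for N7-N4. The ring oxygen O9 carries a charge of -0.31 e on O9 at the reactant end of the path and then a charge of -0.53 e on O9 at the transition state. C3-O9 makes up 72% of the stretching of the two breaking bonds in the imaginary mode, and N4-C6 makes up 28% of the stretching of the two breaking bonds in the imaginary mode. C3-O9 has covered 89% of the way to its product bond order at the transition state, and N4-C6 has covered 47% of the way to its product bond order. At the transition state, C3-O9 is further along than N4-C6. The pair of breaking bonds shows a synchronicity of 0.69 at the transition state. On average the two breaking bonds stand at 68% of their change in bond order at the transition state. The blind forecast that the transition state would be late holds: this is a late transition state.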